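Which groups sit on or next to the reacting atoms? The step is drawn as `FC(F)[C:9]#[N+:3][S-:5].FC(F)(F)/[N:8]=[CH:1]/c1ccccc1>>FC(F)[C:9]1=[N:3][S:5][C@@H:1](c2ccccc2)[N:8]1C(F)(F)F`.

The step drawn here, read from left to right, is a 1,3-dipolar cycloaddition of a nitrile sulfide to an imine.

What are the two molecules on the left? The nitrile sulfide is `FC(F)[C:9]#[N+:3][S-:5]`: a difluoromethyl group sits on C9, a triple bond joins C9 to N3, and S5 is the terminal sulfur on N3. The drawing puts a positive formal charge on N3 and a negative formal charge on S5. The imine is `FC(F)(F)/[N:8]=[CH:1]/c1ccccc1`: a trifluoromethyl group sits on N8, a phenyl group and a hydrogen sit on C1, and a double bond joins N8 to C1. The trifluoromethyl and phenyl groups are drawn trans across that double bond.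

What stands on the right? The product is `FC(F)C1=NS[C@@H](c2ccccc2)N1C(F)(F)F`, one molecule built around a new five-membered ring, and it carries neither formal charge.

Which bonds are new? Two bonds form. C9-N8 links the carbon bearing the difluoromethyl group to the nitrogen bearing the trifluoromethyl group, and these two groups stand on neighbouring ring atoms in the product. S5-C1 links the terminal sulfur to the carbon bearing the phenyl group.

Which bonds are gone? None is lost outright. C9-N3 drops to a double bond, and N8-C1 drops to a single bond.

What is new at C1? It is a stereocentre in the product, drawn with one configuration.

In this class two molecules become one; geometries, harmonic frequencies and energies are all computed at B3LYP-D3(BJ)/def2-SVP in the gas phase; both reaction energies are taken between the separate, relaxed molecules of the two sides, the reactant side's energy being taken off the product side's. This step's reaction energy: -40.4 kcal/mol in electronic energy, -37.3 kcal/mol with zero-point energy; the correction is +3.1 kcal/mol. The correction is a change in zero-point energy, the energy that every vibration keeps even at absolute zero: one molecule made from two has more vibrations than the two had together. For the 22,029 computed steps of whatever class in which two molecules become one, the largest with 28 non-hydrogen atoms, the corrections have their median at +4.5 kcal/mol; +3.4 kcal/mol to +5.6 kcal/mol holds four in five; without a class to go by, the estimate is the electronic reaction energy plus 4.5 kcal/mol, give or take 1.1 kcal/mol. That margin comes from the classes counted, most of them cycloadditions, and holds less often outside them. The 69 steps counted for this class have their median correction at +3.9 kcal/mol, and four in five of the corrections lie between +3.4 kcal/mol and +4.7 kcal/mol; this step lies under that range. The finer rule puts the reaction energy with zero-point energy of a further step of the class at its electronic reaction energy plus 3.9 kcal/mol, margin 0.8 kcal/mol (how far that range reaches from its median); it is the correction's spread that the margin measures: how accurate the reaction energy is at this level is another matter. On this step the coarser rule gives -35.9 kcal/mol against -37.3 kcal/mol computed: 1.4 kcal/mol apart, outside the coarser rule's margin of 1.1 kcal/mol. By the class's rule the estimate is -40.4 kcal/mol plus 3.9 kcal/mol, or -36.5 kcal/mol: a gap of 0.8 kcal/mol to the computed -37.3 kcal/mol, inside that rule's margin of 0.8 kcal/mol; of the two the class's rule lands nearer; a step beyond the end of the class's range that lies nearer the median can still lie inside the class's margin, which is that range's longer side.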